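Which groups sit on and next to the reacting atoms? The structures as drawn give the answer: `CC(=O)[N-:9][N+:8](C)=[CH2:7].COC(OC)[C:6]#[CH:5]>>COC(OC)[C:6]1=[CH:5][N:9](C(C)=O)[N:8](C)[CH2:7]1`. The step drawn here, read from left to right, is a 1,3-dipolar cycloaddition of an azomethine imine to an alkyne.

What does each molecule carry? In the azomethine imine `[CH2:7]=[N+:8](C)[N-:9]C(C)=O`, C7 is a methylene end, double-bonded to N8. N8 bears a methyl group and the positive charge, and N9 bears an acetyl group and the negative charge. The alkyne `[CH:5]#[C:6]C(OC)OC` is terminal: C5 carries one hydrogen, and C6 carries a dimethoxymethyl group.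

Which bonds change? Two bonds form: C7-C6 forms between the methylene end and the substituted alkyne carbon, and N9-C5 forms between the acetyl-bearing nitrogen and the terminal alkyne carbon. C7-N8 drops to a single bond, and C6-C5 drops to a double bond.

What is new in the product? `COC(OC)[C:6]1=[CH:5][N:9](C(C)=O)[N:8](C)[CH2:7]1` holds a five-membered ring with a double bond between C5 and C6. The ring carries the dimethoxymethyl group on C6, a hydrogen on C5, the acetyl group on N9 and the methyl group on N8, and neither nitrogen has a formal charge.

Both barriers are electronic energies in the gas phase, counted from the separated molecules, on geometries from B3LYP-D3(BJ)/def2-SVP. 4.5 kcal/mol at B3LYP-D3(BJ)/def2-SVP, 8.6 kcal/mol at B3LYP-D3(BJ)/def2-TZVP: this step's barrier moves by +4.1 kcal/mol between the two. Computed alike, 392 steps of its class show a median move of +4.2 kcal/mol; eight of ten are found in the span from +3.2 kcal/mol to +5.2 kcal/mol: this step lies inside that span. The class's median added to the barrier at B3LYP-D3(BJ)/def2-SVP estimates the barrier at B3LYP-D3(BJ)/def2-TZVP for a next step computed alike, 1.0 kcal/mol being the allowance: of the steps counted, eight of ten or more bear that out. By themselves this step's two barriers differ by 4.1 kcal/mol; adding the median gives 8.7 kcal/mol and leaves 0.1 kcal/mol: within the allowance. This step is one of the 392 steps counted.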